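What sits on the reacting atoms, before any energy is asked for? Take the methylseleno member as drawn: `COC(=O)C[N+:9](=[CH2:8])[O-:4].C[Se][CH:5]=[CH2:7]>>COC(=O)C[N:9]1[CH2:8][C@H:5]([Se]C)[CH2:7][O:4]1`. In `COC(=O)C[N+:9](=[CH2:8])[O-:4]` the carbon end C8 is a methylene, O4 carries the formal negative charge, and N9 carries the formal positive charge and a methylene that leads to the methyl ester. This dipole is the same in all four members. Each time two bonds form, C8-C5 and O4-C7, and the five reacting atoms close a ring. C8-N9 drops to a single bond, and so does C5-C7.

What, then, differs? One group, and it stands directly on C5, the alkene carbon that meets C8. The other alkene carbon, C7, is a methylene end in every member. In `[CH2:7]=[CH:5][Se]C` the group is bound to C5 through selenium, and in `[CH2:7]=[CH:5]OC` through oxygen; each of these atoms carries a methyl group. In `[CH2:7]=[CH:5]C=O` and `[CH2:7]=[CH:5][N+](=O)[O-]` the atom on C5 is a carbon or a nitrogen that is itself double-bonded to oxygen. The members thus fall into two pairs as drawn.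

What should that group do to the barrier? The forecaster reasoned that the barrier would be set mainly by how well the alkene would accept electron density. The forecaster expected that the nitro group would give the lowest barrier, since it judged nitro the strongest acceptor of the set. The formyl group should come next, as a good acceptor but a weaker one. The methylseleno group should stand third, since the forecaster judged selenium to be large and polarizable but no classical acceptor. The methoxy group should give the highest barrier, since the forecaster thought that it would put electron density on C5, just where C8 would have to bond; that premise is mistaken, as in an enol ether the donated density goes to the far carbon, C7.

How high are the barriers, then? The level is ωB97M-V/def2-TZVP//B3LYP-D3(BJ)/def2-SVP in the gas phase, the energies are given in electronic energy and a barrier is counted from the separated molecules, unless something else is named. The blind forecast that the barriers would rise in the order the nitro member, the formyl member, the methylseleno member and the methoxy member holds: in rising order of the barrier in electronic energy above the separated molecules at ωB97M-V/def2-TZVP//B3LYP-D3(BJ)/def2-SVP in the gas phase: the nitro member, 2.7 kcal/mol; the formyl member, 3.8 kcal/mol; the methylseleno member, 10.8 kcal/mol; the methoxy member, 16.6 kcal/mol. The calculation puts the spread at a range of 13.9 kcal/mol between the lowest and the highest value of the barrier in electronic energy above the separated molecules at ωB97M-V/def2-TZVP//B3LYP-D3(BJ)/def2-SVP in the gas phase in the series. Does that spread hang on the choice of method? A second answer comes as a range of 13.4 kcal/mol between the lowest and the highest value of the barrier in electronic energy above the separated molecules at B3LYP-D3(BJ)/def2-SVP in the gas phase in the series. Within that second set stands a -2.1 kcal/mol barrier in electronic energy above the separated molecules at B3LYP-D3(BJ)/def2-SVP in the gas phase for the formyl member. Beside it stands a -3.3 kcal/mol barrier in electronic energy above the separated molecules at B3LYP-D3(BJ)/def2-SVP in the gas phase for the nitro member.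

Now the reaction energies. The calculation arrives at a reaction energy of -34.7 kcal/mol in electronic energy between the separate, relaxed molecules of the two sides at ωB97M-V/def2-TZVP//B3LYP-D3(BJ)/def2-SVP in the gas phase for the methylseleno member. Next stands a reaction energy of -33.9 kcal/mol in electronic energy between the separate, relaxed molecules of the two sides at ωB97M-V/def2-TZVP//B3LYP-D3(BJ)/def2-SVP in the gas phase for the formyl member. Then comes a reaction energy of -32.9 kcal/mol in electronic energy between the separate, relaxed molecules of the two sides at ωB97M-V/def2-TZVP//B3LYP-D3(BJ)/def2-SVP in the gas phase for the methoxy member. The remaining entry is a reaction energy of -37.2 kcal/mol in electronic energy between the separate, relaxed molecules of the two sides at ωB97M-V/def2-TZVP//B3LYP-D3(BJ)/def2-SVP in the gas phase for the nitro member. Does the reaction energy go along with the barrier here?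

Among the four members, in every pair that differs in both, the lower barrier in electronic energy above the separated molecules at ωB97M-V/def2-TZVP//B3LYP-D3(BJ)/def2-SVP in the gas phase goes with the lower reaction energy between the separate, relaxed molecules of the two sides; in two further pairs the barrier differs though the reaction energy does not.

Next come the bonds themselves. The bond orders are of Wiberg's kind, in the IAO basis and the charges are IAO charges, at B3LYP-D3(BJ)/def2-SVP. Where on the path does the saddle point stand? The transition state is early in all four members. How far has each new bond come there? For the bond to C5, in rising order of the share of its change in bond order that C8-C5 has made at the transition state: the formyl member, 30%, and the nitro member, 31%, about the same; the methylseleno member, 37%, and the methoxy member, 42%, about the same. For the bond to O4, in rising order of the share of its change in bond order that O4-C7 has made at the transition state: the methoxy member, 36%, and the methylseleno member, 36%, about the same; the nitro member, 44%, and the formyl member, 48%, about the same. One member can be read directly: at the transition state of the methylseleno member, C8-C5 and O4-C7 are about equally far along.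

What remains to be known is where the charge sits at the two ends of the new O4-C7 bond. At the dipole's oxygen, in rising order of the charge on O4 at the transition state: the methoxy member, -0.43 e, and the methylseleno member, -0.43 e, about the same; the nitro member, -0.40 e, and the formyl member, -0.39 e, about the same. At the methylene end of the alkene, in rising order of the charge on C7 at the transition state: the methoxy member, -0.26 e; the methylseleno member, -0.22 e; the nitro member, -0.18 e; the formyl member, -0.15 e. Does the charge on C7 go along with the barrier here?

Among the four members, in five of the six pairs that differ in both, the lower barrier in electronic energy above the separated molecules at ωB97M-V/def2-TZVP//B3LYP-D3(BJ)/def2-SVP in the gas phase goes with the less negative charge on C7 at the transition state, in the other one with the more negative.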